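Let us begin at the reactant end of the path, before any bond has started to change. Take the step as drawn, with its labels: `CN(C)C(=O)[C:3]([O:6][CH2:7][C:5]#[CH:1])=[CH2:8]>>CN(C)C(=O)[C:3](=[O:6])[CH2:8][CH:1]=[C:5]=[CH2:7]`. As drawn, from left to right, this step is a propargyl Claisen-type [3,3]-sigmatropic rearrangement to an allene.

What do you have on the left? An open chain, `[CH:1]#[C:5][CH2:7][O:6][C:3](=[CH2:8])C(=O)N(C)C`, and the easiest way to read it is outward from C3. This carbon has a double bond to the methylene carbon C8. It also holds O6, an ether oxygen, and the carbonyl carbon of a dimethylamide group. From O6 the chain goes on to C7, a methylene carbon, and then to C5. C5 is joined by a triple bond to C1, and C1 carries one hydrogen at the end of the chain. You can see that O6 stands between a carbon-carbon double bond on one side and, through C7, a carbon-carbon triple bond on the other.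

And what do you have on the right? Again an open chain, `[CH2:7]=[C:5]=[CH:1][CH2:8][C:3](=[O:6])C(=O)N(C)C`. C3 is now a ketone carbon with O6 as its carbonyl oxygen, and it stands directly beside the carbonyl carbon of the dimethylamide group, which puts two carbonyl groups next to each other. C8 is a methylene carbon between C3 and C1. The chain ends in the allene C1, C5, C7, with C7 as its terminal methylene.

Which bonds have to change to get from one structure to the other? One bond forms and one breaks. The new bond is C8-C1, which joins the end of the double bond to the end of the triple bond. O6-C7 breaks, and the ether link is gone. What becomes of the bonds in between? C3-O6 rises to a double bond, and C8-C3 drops to a single bond. C7-C5 rises to a double bond, and C5-C1 goes from triple to double.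

What do the reacting atoms bear? Of the six labelled atoms, C3 alone carries a group beyond hydrogen, the dimethylamide group. C7 and C8 each bear two hydrogens, C1 bears one, and C5 bears none, on both sides of the arrow. At the saddle point the reacting atoms C8, C3, O6, C7, C5 and C1 form a ring of six atoms.

Energies are electronic, at B3LYP-D3(BJ)/def2-SVP in the gas phase, counted from the minimum at the reactant end of the path; how far a bond has come means the share made of its change in Wiberg bond order between the path's two ends. 22.7 kcal/mol up to the saddle point, -29.3 kcal/mol from end to end of the path. At the saddle point C8-C1 measures 2.11 Å (bond order 0.37) and O6-C7 measures 1.72 Å (bond order 0.59). There the two forming and breaking bonds have come 37% of their way on the mean; in its class, 206 steps computed alike, the median is 39% and eight of ten lie between 35% and 40%: this step lies inside that span. Halved at the median of their reaction energies, -23.6 kcal/mol, these steps show a median of 38% at the saddle points of the more downhill half and of 40% in the other half: in this class the bonds have come less far at the saddle points of the more downhill steps; this step is of the more downhill half. The 167 classes computed alike, cut in three by their median reaction energies: in the most downhill third (-107.9 kcal/mol to -35.0 kcal/mol) the classes' saddle points lie at a median of 26%, in the middle third at 39%, in the third at the uphill end (-7.8 kcal/mol to +38.4 kcal/mol) at 51%; this step's class, at -23.6 kcal/mol, is of the middle third; for related steps textbooks know this direction, the more downhill the earlier the saddle point, as the Hammond postulate. A next step of this step's class has 4 points to allow for around the class's median: eight of ten or more of its steps keep within that; less far the more downhill that next step is.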